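In `C/[N:3]=[CH:9]/[N-:8][N+:7]#[C:5]c1ccc(Br)cc1>>C[n:3]1[cH:9][n:8][n:7][c:5]1-c1ccc(Br)cc1` the bond to be made is C5-N3, and none has to be broken. As drawn, from left to right, this step is a ring closure of an N-imidoyl nitrile imine to a 4H-1,2,4-triazole. The reactant is an open chain of five atoms, N3, C9, N8, N7 and C5 in that order, and it carries two formal charges, minus on N8 and plus on N7. N3 is double-bonded to C9 and bears a methyl group. C9 bears one hydrogen and is single-bonded to N8. N8 is single-bonded to N7, and N7 is triple-bonded to C5, which bears a para-bromophenyl group. The product is a ring of five atoms with two substituents and one ring hydrogen. In it, the new C5-N3 bond joins the two ends of the chain, and N3 has three bonds to carbon: to the methyl carbon, to C9 and to C5. C9-N3 drops to a single bond, and N8-C9 rises to a double bond. C5-N7, drawn triple in the reactant, is drawn double in the product. The product carries formal charges on neither N8 nor N7. One set of geometries, optimised at B3LYP-D3(BJ)/def2-SVP, serves both levels; each reaction energy is taken between the reactant and the product, each at its lowest located minimum; the energies are electronic, in the gas phase. This step's reaction energy is -52.2 kcal/mol at B3LYP-D3(BJ)/def2-SVP and -50.4 kcal/mol at B3LYP-D3(BJ)/def2-TZVP; the shift is +1.8 kcal/mol. For this class (65 counted steps), the same change of level shifts the reaction energy by +1.7 kcal/mol in the median, by +1.0 kcal/mol to +2.2 kcal/mol in eight of ten; this step is among those counted and lies inside that span. On a further step of the class, its reaction energy at B3LYP-D3(BJ)/def2-SVP plus 1.7 kcal/mol stands for the one at B3LYP-D3(BJ)/def2-TZVP, give or take 0.7 kcal/mol, that span's farthest reach from its median; the margin is on the shift between the two levels alone, not on how accurate either level is. On this step: -52.2 kcal/mol plus 1.7 kcal/mol gives -50.5 kcal/mol, where B3LYP-D3(BJ)/def2-TZVP gives -50.4 kcal/mol; the two values lie 0.1 kcal/mol apart, inside the margin; taken over unchanged, the value at B3LYP-D3(BJ)/def2-SVP would lie 1.8 kcal/mol from the one at B3LYP-D3(BJ)/def2-TZVP. With the geometries unchanged, a better level, ωB97M-V/def2-TZVP, gives this step a reaction energy of -60.8 kcal/mol.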